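Bonds to settle in `CC[CH2:10]/[C:11](Cl)=[CH:6]\[CH:8]=[CH:4]/[CH:3]=[CH2:9]>>CC\[CH:10]=[C:11](Cl)/[CH:6]=[CH:8]\[CH:4]=[CH:3]/[CH3:9]`: H10-C9 has to form and H10-C10 has to break. The step drawn here, read from left to right, is a [1,7]-sigmatropic hydrogen shift.

The reactant is an open chain with one chlorine, and the reacting atoms run along it in this order: C10, C11, C6, C8, C4, C3, C9. That makes seven carbons, with C10 and C9 as the two ends of the stretch, and no bond forms between those two ends. C10 is a methylene carbon: it carries H10, a second hydrogen and an ethyl group, and it is singly bonded to C11. C11 carries the chlorine and is doubly bonded to C6. C8 is doubly bonded to C4, and C3 is doubly bonded to C9, a methylene end with two hydrogens. C6, C8, C4 and C3 carry one hydrogen each. As drawn, C10 and C8 stand cis on the C11-C6 double bond, and C6 and C3 stand cis on the C8-C4 double bond.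

H10 changes carbon, from C10 to C9. In the chain, C10-C11, C6-C8 and C4-C3 each rise to a double bond, while C11-C6, C8-C4 and C3-C9 each drop to a single bond. The chlorine and the ethyl group keep their carbons.

The product is a triene again. What is new in it is a methyl group at C9, and a C10 that now bears one hydrogen, the ethyl group and a double bond to the chlorine-bearing C11.

Both barriers count from the reactant at its lowest located minimum, at B3LYP-D3(BJ)/def2-SVP in the gas phase, with geometries and harmonic frequencies of that level; in this class one molecule passes through the saddle point. Vibrations keep half a quantum each even at absolute zero: the zero-point energy; its change on the way to the saddle point goes into the barrier. 24.1 kcal/mol in electronic energy, 21.2 kcal/mol with zero-point energy: a correction of -2.9 kcal/mol. Four in five of 333 counted reactions of the class show a correction from -3.0 kcal/mol to -2.2 kcal/mol, median -2.6 kcal/mol. What to try on a further reaction of the class: take off 2.6 kcal/mol, allow a margin of 0.4 kcal/mol; at least four cases in five stayed inside that. What the median correction gives here, 21.5 kcal/mol, misses the computed 21.2 kcal/mol by 0.3 kcal/mol: inside the margin.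

How often such an estimate holds was counted on some computed cases of the class; for further cases it may hold less often.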